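`C[C:6]#[N+:7][C-:3](c1c(F)c(F)c(F)c(F)c1F)[CH:4]=[C:5](C)[CH3:9]>>C/[CH:6]=[N:7]/[C:3](c1c(F)c(F)c(F)c(F)c1F)=[CH:4]\[C:5](C)=[CH2:9]`

`C[C:6]#[N+:7][C-:3](c1cc(F)cc(F)c1)[CH:4]=[C:5](C)[CH3:9]>>C/[CH:6]=[N:7]/[C:3](c1cc(F)cc(F)c1)=[CH:4]\[C:5](C)=[CH2:9]`

Taken from left to right as drawn, each of the two reactions is a [1,6] shift of hydrogen from a methyl group, cis to the dipole on the far carbon of the vinyl group, to the nitrile carbon of a C-vinyl nitrile ylide, giving a 2-azatriene.

Both the pentafluorophenyl member and the 3,5-difluorophenyl member have the same nitrile ylide core on the left-hand side. The nitrile carbon C6 bears a methyl group and is triply bonded to N7, which carries the formal positive charge. N7 is singly bonded to C3, which carries the formal negative charge. C3 is also bonded to C4, and C4 is double-bonded to C5. C5 bears two methyl groups, and one of them, C9, holds the hydrogen H9. The right-hand side of each member is the azatriene, with no formal charges. H9-C6 forms, giving the nitrile carbon a hydrogen, and its triple bond to nitrogen becomes a double bond. H9-C9 breaks. C9-C5 rises to a double bond. C4-C3 rises to a double bond. C5-C4 drops to a single bond. The one group changed is the ring on C3: the pentafluorophenyl member has fluorine on all five free ring carbons, whereas the 3,5-difluorophenyl member has fluorine on two of them and hydrogen on the other three. On both sides the ring sits on C3, an atom of the new C4-C3 double bond. It stands further off from the atoms that exchange H9: N7 lies between C3 and C6, and C4 and C5 lie between C3 and C9.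

The same structures, those optimised in the gas phase, are used in both media; lower means further towards the negative; at 1.0 kcal/mol or less apart, two reaction energies are too close to call; the reaction energies compared are electronic ones, from the single level B3LYP-D3(BJ)/def2-SVP; right-hand side less left-hand side, taken between the reactant and the product, each at its lowest located minimum: that is either member's reaction energy. The pentafluorophenyl member's reaction energy in the gas phase amounts to -18.5 kcal/mol, the 3,5-difluorophenyl member's to -18.1 kcal/mol, 0.4 kcal/mol from each other: no lower member is named. In a conductor-like polarizable continuum model of toluene the pentafluorophenyl member shows a reaction energy of -19.0 kcal/mol, the 3,5-difluorophenyl member one of -17.9 kcal/mol; the two differ by 1.1 kcal/mol, with the pentafluorophenyl member the lower. The difference, the 3,5-difluorophenyl member's reaction energy less the pentafluorophenyl member's, is what a formal exchange would cost or give: the 3,5-difluorophenyl member's reaction forwards together with the pentafluorophenyl member's backwards. The step from the gas phase to the conductor-like model of toluene changes the reaction energy of the pentafluorophenyl member by -0.5 kcal/mol and that of the 3,5-difluorophenyl member by +0.2 kcal/mol; the difference reads +0.4 kcal/mol in the gas phase and +1.1 kcal/mol in the conductor-like model of toluene and so changes by 0.7 kcal/mol. Within the class (123 counted pairs from 113 reactions), by size, reaction energies shift by 0.2 kcal/mol in the median and differences change by 0.2 kcal/mol; eight in ten differences change by no more than 0.3 kcal/mol; ranking is possible in the gas phase for 88 pairs: in the conductor-like model of toluene the ranking comes out the same in 82, opposite in none, too close to call in 6; this pair was itself counted for the class. If a pair is a new one of this class, take the difference in the conductor-like model of toluene to be its value in the gas phase: within 0.3 kcal/mol of that value eight times out of ten; of the 88 ranked pairs the ranking survives in 82; in this class one reaction energy alone shifts no more than a difference changes: 0.2 kcal/mol against 0.2 kcal/mol in the median; whether the continuum model is right in itself, these counts do not say. Carried over unchanged, this pair's difference would be off by 0.7 kcal/mol, outside the 0.3 kcal/mol allowed; in the gas phase no lower member can be named, while in the conductor-like model of toluene the pentafluorophenyl member lies lower.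

How often such an estimate holds was counted on some computed cases of the class; for further cases it may hold less often.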